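Reading the drawing for myself, starting with the groups at the reacting atoms in `C[C:6](N)=[O:3].C[C:2](C)(C)[CH:7]=O>>C[C@:6](N)([O:3][CH:7]=O)[C:2](C)(C)C`: C6, the carbonyl carbon of acetamide, carries a methyl group and an amino group, and C7, the aldehyde carbon of pivalaldehyde, carries one hydrogen and a tert-butyl group whose central carbon is C2. A carbon-carbon bond forms, a carbon-oxygen bond forms, a carbon-carbon bond breaks and a carbon-oxygen double bond becomes a single bond: this pattern the step shares with the other members of its class, steps that start from two molecules, all from a public data set, all recomputed alike. The class takes in which changing bonds share an atom and leaves out all else in a structure; in size the members go up to 10 non-hydrogen atoms.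

In the amide, `C[C:6](N)=[O:3]`, the reacting pair is C6 and O3, joined by a double bond. In the aldehyde, `C[C:2](C)(C)[CH:7]=O`, the reacting pair is C2 and C7, joined by a single bond; C2 is a quaternary carbon with three methyl groups, and C7 holds a doubly bonded oxygen of its own. So the step takes one bond from each molecule and works on just four atoms. C2-C7 breaks, and C2-C6 forms: the tert-butyl group ends on C6. C7-O3 forms: the formyl group ends on O3. C6-O3 drops to a single bond. At the saddle point the reacting atoms form a ring of four atoms: C2 linked to C6, C6 to O3, O3 to C7, C7 to C2. New in the product, `C[C@:6](N)([O:3][CH:7]=O)[C:2](C)(C)C`: C6 now bears four different groups, namely methyl, amino, tert-butyl and O3, and is drawn as a stereocentre, while O3 links C6 to C7, the carbon of a formate ester.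

Both barriers are electronic energies in the gas phase, counted from the separated molecules, on geometries from B3LYP-D3(BJ)/def2-SVP. 73.0 kcal/mol at M06-2X/def2-TZVP, 74.6 kcal/mol at ωB97M-V/def2-TZVP: this step's barrier moves by +1.6 kcal/mol between the two. The class's own record, 73 steps computed alike: a median move of +0.9 kcal/mol, eight of ten from -0.5 kcal/mol to +1.5 kcal/mol: this step lies over the upper end of that span. A median move of +0.9 kcal/mol is less than the scatter around it: the allowance counts for more than the median; the barrier at ωB97M-V/def2-TZVP of a next step computed alike is estimated by its barrier at M06-2X/def2-TZVP with the class's median added, give or take 1.4 kcal/mol: in the class itself that held for eight of ten or more of the steps. With nothing added this step's barriers at M06-2X/def2-TZVP and at ωB97M-V/def2-TZVP lie 1.6 kcal/mol apart; the sum with the median, 73.9 kcal/mol, is 0.7 kcal/mol off, within the allowance; the allowance is the longer of the span's two sides from the median, so a step beyond the end nearer the median can still lie within the allowance. The 73 steps counted include this step.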